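How does `C=[S+][O-]` join `C1=CCCC1` to give `C1C[C@H]2CSO[C@H]2C1`, and how high is the barrier on the way?

Let us start with what the drawings tell us. In `[CH2:9]=[S+:5][O-:8]` a chain of three heavy atoms runs from a methylene end, C9, through S5 to O8. C9 is double-bonded to S5, which carries the formal positive charge, and O8 carries the formal negative charge. The other partner, `C1C[CH:1]=[CH:7]C1`, is a ring of five carbons. Its double bond joins C1 and C7. Each of these two carbons bears one hydrogen and has a ring methylene group as its other carbon neighbour.

Now put the product beside them: `C1C[C@H:1]2[CH2:9][S:5][O:8][C@H:7]2C1`. Two bonds form, C9-C1 and O8-C7. C9-S5 drops to a single bond, and C1-C7 drops to a single bond. S5 stays between C9 and O8, and the formal charges are gone. The three atoms of the chain and the two carbons of the old double bond now make a new five-membered ring, and this ring shares C1-C7 with the old one.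

That leaves two things open. Where on the path does the transition state lie? And do the two new bonds change together or one after the other? Let us walk along the path from the reactant end and see what happens.

To put numbers on this, note that barriers are counted from the complex of the two partners; unless something else is named they are given in electronic energy, in the gas phase, at B3LYP-D3(BJ)/def2-SVP. The bond orders are of Wiberg's kind, in the IAO basis.

On the climb, the atoms to watch are C9 with C1 and O8 with C7. In the calculation, 26% into the stretch of the path in which the bonds change, the electronic energy at B3LYP-D3(BJ)/def2-SVP in the gas phase stands at 12.5 kcal/mol above the complex of the two partners; C9-C1 is 2.35 Å long (bond order 0.22), O8-C7 is 2.41 Å long (0.16).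

Next comes the transition state itself. It is endo, and its reacting atoms form a ring of five atoms. On the computed path, the transition state lies at 38% of the stretch of the path in which the bonds change, and judged by how far the bond changes have come, the transition state is early. How high is that point? The calculation finds a barrier in electronic energy above the complex of the two partners at B3LYP-D3(BJ)/def2-SVP in the gas phase that comes to 14.2 kcal/mol. Beside it stands a barrier in electronic energy above the complex of the two partners at ωB97M-V/def2-TZVP//B3LYP-D3(BJ)/def2-SVP in the gas phase that comes to 22.7 kcal/mol.

Now turn to the second question and look at the two new bonds themselves. Along the path the bonds change in one stage. Taking each bond in turn, C9-C1 is half changed at 45% of the stretch of the path in which the bonds change, and O8-C7 is half changed at 56% of that stretch.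

Last, look at the same two pairs of atoms near the product end of the path. Here, 97% into the stretch of the path in which the bonds change, the electronic energy at B3LYP-D3(BJ)/def2-SVP in the gas phase stands at 31.2 kcal/mol below the complex of the two partners; C9-C1 is 1.57 Å long (bond order 0.98), O8-C7 is 1.67 Å long (0.85).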